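Both reactions use the same ylide, `C/[N+:4]([CH2-:7])=[CH:3]/C#N`, in which C3 carries a cyano group, C7 is an unsubstituted methylene end, and N4 between them bears a methyl group. The partner is a monosubstituted alkene, `O=[N+]([O-])[CH:9]=[CH2:8]` in the nitro member and `FC(F)(F)[CH:9]=[CH2:8]` in the trifluoromethyl member. The varied group sits on C9, an atom that itself takes part in bonding: C3-C9 forms, C7-C8 forms, and a five-membered ring results. C8, the other alkene carbon, carries only hydrogen.

From the structures alone, the forecaster reasoned that the ylide donates into the alkene. It reasoned that the barrier should depend on how strongly the group on C9 pulls down the alkene's acceptor orbital and steadies negative charge growing on C9. The forecaster argued that a nitro group, conjugated with the double bond, would do both well. To the forecaster, the trifluoromethyl group would withdraw only through the single bonds and would do much less. The forecaster therefore expected the nitro member to have the lower barrier, with a wide gap between the two.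

A convention comes before any energy: unless something else is named, an energy here is an electronic energy at ωB97M-V/def2-TZVP on geometries from B3LYP-D3(BJ)/def2-SVP in the gas phase, and a barrier is counted from the separated molecules. On the ordering, the blind forecast that the nitro member would have the lower barrier holds: the barrier in electronic energy above the separated molecules at ωB97M-V/def2-TZVP//B3LYP-D3(BJ)/def2-SVP in the gas phase for the trifluoromethyl member, -1.3 kcal/mol, is higher than that for the nitro member, -5.3 kcal/mol. In the calculation, the barrier in electronic energy above the separated molecules at ωB97M-V/def2-TZVP//B3LYP-D3(BJ)/def2-SVP in the gas phase of the trifluoromethyl member lies 4.0 kcal/mol above that of the nitro member. As to the size of that gap, the blind forecast of 9.0 kcal/mol for the gap by which the nitro member would lie below the other, both barriers taken in electronic energy above the separated molecules at ωB97M-V/def2-TZVP//B3LYP-D3(BJ)/def2-SVP in the gas phase, came out 5.0 kcal/mol too large.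

The end points of the two steps can be set side by side: the reaction energy in electronic energy between the separate, relaxed molecules of the two sides at ωB97M-V/def2-TZVP//B3LYP-D3(BJ)/def2-SVP in the gas phase for the nitro member, -65.1 kcal/mol, and that for the trifluoromethyl member, -65.8 kcal/mol, are about the same.

The group stands on C9. The bond to ask about at the saddle point is C3-C9, and the optimised structures answer that C3-C9 at the transition state of the nitro member, 2.65 Å, is longer than that bond at the transition state of the trifluoromethyl member, 2.55 Å. For the other new bond, C7-C8 at the transition state of the trifluoromethyl member, 2.33 Å, is longer than that bond at the transition state of the nitro member, 2.29 Å. Within the nitro member, C7-C8 at the transition state of the nitro member, 2.29 Å, is shorter than C3-C9, 2.65 Å; within the other member, C7-C8 at the transition state of the trifluoromethyl member, 2.33 Å, is shorter than C3-C9, 2.55 Å.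

How far the bonds have changed needs a definition: bond orders are Wiberg bond orders in the IAO basis, at B3LYP-D3(BJ)/def2-SVP. By that count, the mean share of their change in bond order that the two forming bonds have made at the transition state of the nitro member, 19%, and that at the transition state of the trifluoromethyl member, 24%, are about the same, and the transition state is early in both members. On how evenly the two bonds change, the synchronicity at the transition state of the nitro member, 0.62, is smaller than that at the transition state of the trifluoromethyl member, 0.82.

And the C3-C9 distance beside the barrier?

In this pair the lower barrier in electronic energy above the separated molecules at ωB97M-V/def2-TZVP//B3LYP-D3(BJ)/def2-SVP in the gas phase goes with the longer C3-C9 distance at the transition state.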